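Across `CC(=O)[N-:1]/[N+:9](C)=[N:4]/C1CC1.C[CH:3]=[CH2:6]>>CC(=O)[N:1]1[N:9](C)[N:4](C2CC2)[CH2:6][C@@H:3]1C`, two bonds have to be made, N4-C6 and N1-C3, and two others, N4-N9 and C6-C3, are drawn double on the left and single on the right. The step drawn here, read from left to right, is a 1,3-dipolar cycloaddition of an azimine to an alkene.

The azimine `CC(=O)[N-:1]/[N+:9](C)=[N:4]/C1CC1` is an open chain of three nitrogen atoms, N1, N9 and N4. N1 is a terminal nitrogen with the formal negative charge, and it bears an acetyl group through the carbonyl carbon. N9, the central nitrogen, has the formal positive charge and bears a methyl group; a single bond joins it to N1 and a double bond joins it to N4. N4, the other terminal nitrogen, bears a cyclopropyl group and has no formal charge. The alkene `C[CH:3]=[CH2:6]` is propene: C6 is an unsubstituted methylene end, while C3 bears one hydrogen and the methyl group. The labels pair the ends of the two molecules. N4, with its cyclopropyl group, is bonded to the methylene end C6, and N1, with its acetyl group, is bonded to C3, the carbon with the methyl group. In the product `CC(=O)[N:1]1[N:9](C)[N:4](C2CC2)[CH2:6][C@@H:3]1C`, the new bonds N4-C6 and N1-C3 close a saturated five-membered ring of three nitrogens and two carbons, and the formal charges of the azimine are gone. C3 is now a stereocentre, drawn with one configuration.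

Gas phase, electronic energies, barriers from the separated molecules; the geometries come from B3LYP-D3(BJ)/def2-SVP. The transition state computed for this step is the endo one. -9.7 kcal/mol: by so much this step's barrier moves from B3LYP/def2-SVP, 17.3 kcal/mol, to B3LYP-D3(BJ)/def2-SVP, 7.6 kcal/mol. The 162 steps of its class computed alike show -10.3 kcal/mol in the median for that change, eight of ten between -11.6 kcal/mol and -8.5 kcal/mol: this step lies inside that span. The barrier at B3LYP/def2-SVP with the class's median added came within 1.8 kcal/mol of the barrier at B3LYP-D3(BJ)/def2-SVP in eight of ten or more of these steps: allow for as much on a next step of the class. On this step itself 17.3 kcal/mol with the median added gives 7.0 kcal/mol, 0.6 kcal/mol from the 7.6 kcal/mol at B3LYP-D3(BJ)/def2-SVP: within that allowance; without the median added the miss is 9.7 kcal/mol; this step is one of the 162 steps counted.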